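A: Start from the reactant as drawn, `C#[C:3][C@H:7](C)/[N:9]=[NH+:1]\[CH-:4]O`. C7 carries a methyl group, a hydrogen, the ethynyl carbon C3 and the nitrogen N9. N9 is doubly bonded to N1, which bears a hydrogen and the positive formal charge. Next to N1 sits C4, with the negative formal charge and a hydroxyl group.

B: And the product?

A: `C#[C:3][CH:4](O)[NH:1]/[N:9]=[CH:7]/C`. The ethynyl group now stands on C4, beside the hydroxyl group. N1 keeps its hydrogen and both formal charges are gone.

B: Then which bonds have to change?

A: C4-C3 forms and C7-C3 breaks, so the ethynyl group moves from one end of the chain C7, N9, N1, C4 to the other. In the drawings C7-N9 rises to a double bond, and the double bond between the two nitrogens becomes a single one.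

B: C3 is an alkyne carbon throughout, and its triple bond is drawn the same on both sides. How were the structures obtained?

A: The saddle point and the two minima next to it were optimised at B3LYP-D3(BJ)/def2-SVP. The other levels are single points on those structures.

B: Before any energy, what is the convention?

A: Here, what follows is electronic energy at B3LYP-D3(BJ)/def2-SVP in the gas phase wherever nothing else is named, with each barrier counted from the minimum at the reactant end of the path.

B: How high is the saddle point above the reactant at the geometry's own level, and what do the other levels make of it?

A: In the calculation, keeping the structures of the saddle point and of the minima on both sides as B3LYP-D3(BJ)/def2-SVP gave them, the barrier in electronic energy above the minimum at the reactant end of the path in the gas phase is 19.5 kcal/mol at B3LYP-D3(BJ)/def2-SVP, 20.2 kcal/mol at B3LYP/def2-SVP and 22.8 kcal/mol at M06-2X/def2-TZVP.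

B: What about the energy of the product side?

A: The geometry's own level yields a -19.4 kcal/mol reaction energy in electronic energy between the minima at the two ends of the path at B3LYP-D3(BJ)/def2-SVP in the gas phase. Leaving the dispersion term out, one obtains a -19.9 kcal/mol reaction energy in electronic energy between the minima at the two ends of the path at B3LYP/def2-SVP//B3LYP-D3(BJ)/def2-SVP in the gas phase. The third level returns a -21.4 kcal/mol reaction energy in electronic energy between the minima at the two ends of the path at M06-2X/def2-TZVP//B3LYP-D3(BJ)/def2-SVP in the gas phase.

B: Now the shifts of the barrier. What does the dispersion term do?

A: As computed, at B3LYP-D3(BJ)/def2-SVP, in electronic energy, the D3(BJ) dispersion term moves the barrier, counted from the minimum at the reactant end of the path, by 0.6 kcal/mol, which counts as about the same.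

B: And the third level?

A: For this saddle point, set against B3LYP-D3(BJ)/def2-SVP, M06-2X/def2-TZVP//B3LYP-D3(BJ)/def2-SVP raises the barrier, counted from the minimum at the reactant end of the path, by 3.3 kcal/mol, both in electronic energy in the gas phase.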